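Bonds to make and break stand in `C#[C:4][C@@H:9](O)[CH:5]=[O:1]>>C#[C:4][C@H:5]1[O:1][C@@H:9]1O`: C5-C4 and C9-O1 form, C9-C4 breaks and C5-O1 drops to a single bond. Sorted by what happens to the bonds, this step stands with steps that start from one molecule, from two public data sets, recomputed alike, in which likewise a carbon-carbon bond forms, a carbon-oxygen bond forms, a carbon-carbon bond breaks and a carbon-oxygen double bond becomes a single bond. For the class it counts which bonds change and which of them share an atom, nothing else in the molecule; no member has more than 10 non-hydrogen atoms. Reactant and product are isomers. The reactant is an open-chain hydroxy aldehyde that ends in a terminal alkyne, and its carbon chain runs from the terminal alkyne carbon through C4 and C9 to C5. C4 is the inner carbon of the carbon-carbon triple bond, and in the reactant it is attached to C9. C9 is a stereocentre that bears a hydroxyl group and one hydrogen, and it links the ethynyl group to the aldehyde carbon C5. C5 bears one hydrogen and a double bond to O1, the carbonyl oxygen. The product is an epoxide, with a new three-membered ring of C5, O1 and C9 in which O1 is the ether oxygen between the two ring carbons. C5 now bears the ethynyl group and one hydrogen, C9 bears the hydroxyl group and one hydrogen, and both ring carbons are stereocentres. On geometries from B3LYP-D3(BJ)/def2-SVP throughout: electronic energies in the gas phase, with barriers from the minimum at the reactant end of the path. +1.2 kcal/mol: by so much this step's barrier moves from B3LYP-D3(BJ)/def2-SVP, 65.7 kcal/mol, to ωB97M-V/def2-TZVP, 66.9 kcal/mol. In its class, 119 steps computed alike, the same change comes to -0.3 kcal/mol in the median and to between -3.0 kcal/mol and +3.2 kcal/mol in eight of ten: this step lies inside that span. In the median the class hardly moves, by -0.3 kcal/mol: what matters is the allowance; for a next step of this class computed alike, add the class's median to its barrier at B3LYP-D3(BJ)/def2-SVP and allow 3.5 kcal/mol either way for the barrier at ωB97M-V/def2-TZVP: in the class itself that held for eight of ten or more of the steps. This step's own barriers, 65.7 kcal/mol at B3LYP-D3(BJ)/def2-SVP and 66.9 kcal/mol at ωB97M-V/def2-TZVP, differ by 1.2 kcal/mol; once the median is added the distance is 1.5 kcal/mol (the sum: 65.4 kcal/mol): within the allowance; on this step the median added makes the miss larger, not smaller. This step belongs to the 119 steps counted.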